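`C=C[C:2]#[N+:1][O-:4].O=C1CC[CH:8]=[C:9]1Br`

I start with the ring in which the bonds change. It has five atoms: C2, N1 and O4 from one molecule, C8 and C9 from the other. I trace it once round: C2 to N1, N1 to O4, O4 across to C9, C9 to C8, C8 across to C2. That closes it.

Now the two molecules. One is `C=C[C:2]#[N+:1][O-:4]`. It is a chain. A vinyl group sits on C2, C2 is triply bonded to N1, N1 carries the formal positive charge, and O4 carries the formal negative charge at the end. The other is `O=C1CC[CH:8]=[C:9]1Br`. It is a five-membered carbon ring with a ketone. C9 stands next to the carbonyl carbon and holds the bromine. C8 is its doubly bonded neighbour and holds one hydrogen.

The product is `C=C[C:2]1=[N:1][O:4][C@:9]2(Br)C(=O)CC[C@H:8]12`. I read the changes off the drawing. C2-C8 forms. O4-C9 forms. C8-C9 drops to a single bond. C2-N1 is drawn triple at the start and double at the end. Two rings now share the C8-C9 edge. The bromine stays on C9, the vinyl group stays on C2.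

So I have two new bonds, one between carbons, one from oxygen to carbon. My questions are these. Where do the atoms stand near the reactant end of the path? How high is the climb? Where on the path does the top lie? Do the two new bonds close together, or one after the other? Where do things stand near the product end?

I fix my terms before any number. On the meaning of my bond words: charges are IAO charges and bond orders are Wiberg bond orders in the IAO basis. On energies: unless something else is named, an energy here is an electronic energy at B3LYP-D3(BJ)/def2-SVP in the gas phase, and a barrier is counted from the complex of the two partners.

I go to the reactant end. I look at the two gaps, C2 to C8 and O4 to C9, and at the energy there. In the calculation, 4% into the stretch of the path in which the bonds change, the electronic energy at B3LYP-D3(BJ)/def2-SVP in the gas phase stands at 13.8 kcal/mol above the complex of the two partners; C2-C8 is 2.45 Å long (bond order 0.08), O4-C9 is 2.66 Å long (0.04).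

Next I want the top of the climb. The computed path shows a 19.1 kcal/mol barrier in electronic energy above the complex of the two partners at B3LYP-D3(BJ)/def2-SVP in the gas phase. Right beside it I put the second level on the same geometry, which yields a 22.8 kcal/mol barrier in electronic energy above the complex of the two partners at ωB97M-V/def2-TZVP//B3LYP-D3(BJ)/def2-SVP in the gas phase.

Where is that top? By the calculation, the transition state comes at 28% of the stretch of the path in which the bonds change. I take that and move on.

Now the sequence of the two new bonds. I need one marker for each bond on the same scale. For the carbon-carbon bond, C2-C8 reaches half of its change at 36% of that stretch. For the oxygen-carbon bond, O4-C9 reaches half of its change at 66% of that stretch. As for the sequence, along the path O4-C9 lags behind C2-C8.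

One question is left, the product end. I look at the same two distances once again, now as bonds of the new ring, and at the energy. There, 98% into the stretch of the path in which the bonds change, the electronic energy at B3LYP-D3(BJ)/def2-SVP in the gas phase stands at 21.9 kcal/mol below the complex of the two partners; C2-C8 is 1.52 Å long (bond order 0.97), O4-C9 is 1.58 Å long (0.84).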